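`Cc1ccc([C:6]2=[CH:8][CH:5]=[CH:1][C@@:2]2(C)[CH:4]=O)cc1`

A: C2 carries a methyl group and a formyl group, whose carbon is C4. Its ring neighbours are C1, which has one hydrogen, and C6, which bears the para-tolyl group.

B: Write the reaction out.

A: As drawn, it runs `Cc1ccc([C:6]2=[CH:8][CH:5]=[CH:1][C@@:2]2(C)[CH:4]=O)cc1>>Cc1ccc([C:6]2=[C:2](C)[C@H:1]([CH:4]=O)[CH:5]=[CH:8]2)cc1`. As drawn, from left to right, this step is a [1,5]-sigmatropic shift of an acyl group around a cyclopentadiene ring.

B: Which bonds change?

A: C4-C2 breaks and C4-C1 forms. C2-C6 and C5-C8 each rise to a double bond, while C1-C5 and C8-C6 each drop to a single bond.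

B: What should the barrier be, from the structures alone?

A: The forecaster reasoned that the formyl group should be a very good migrating group. It reasoned that the carbonyl carbon could take up electron density from the diene. The forecaster expected the methyl group on C2 to help as well. The tolyl group on C6 should delocalize the diene part of the transition state.

B: And the direction of the step?

A: The forecaster expected the step to run downhill. It reasoned that the methyl group would end up on a double bond. The product diene should be more highly substituted.

B: How high is the barrier, then?

A: Energies are given in electronic energy at ωB97M-V/def2-TZVP//B3LYP-D3(BJ)/def2-SVP in the gas phase, unless something else is named, and a barrier is counted from the reactant at its lowest located minimum. For this saddle point the calculation gives a barrier of 15.5 kcal/mol in electronic energy above the reactant at its lowest located minimum at ωB97M-V/def2-TZVP//B3LYP-D3(BJ)/def2-SVP in the gas phase. The blind forecast of 20.0 kcal/mol for the barrier in electronic energy above the reactant at its lowest located minimum at ωB97M-V/def2-TZVP//B3LYP-D3(BJ)/def2-SVP in the gas phase lies 4.5 kcal/mol over the calculated value.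

B: Add the zero-point energy.

A: That brings a barrier of 14.5 kcal/mol in electronic energy with zero-point energy above the reactant at its lowest located minimum at ωB97M-V/def2-TZVP//B3LYP-D3(BJ)/def2-SVP in the gas phase. Next is the enthalpy of activation, which is the enthalpy of the saddle point minus that of the reactant, the heat taken up at constant pressure in reaching it. Here the climb comes to a barrier of 14.2 kcal/mol in enthalpy above the reactant at its lowest located minimum at ωB97M-V/def2-TZVP//B3LYP-D3(BJ)/def2-SVP in the gas phase.

B: And free energy?

A: Harmonic modes yield a barrier of 14.3 kcal/mol in free energy (harmonic, 1 atm) above the reactant at its lowest located minimum at ωB97M-V/def2-TZVP//B3LYP-D3(BJ)/def2-SVP in the gas phase. The treatment after Grimme yields a barrier of 14.6 kcal/mol in free energy (low modes after Grimme, 1 atm) above the reactant at its lowest located minimum at ωB97M-V/def2-TZVP//B3LYP-D3(BJ)/def2-SVP in the gas phase.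

B: What of the standard state?

A: The molar standard state brings a barrier of 14.3 kcal/mol in free energy (harmonic, 1 M) above the reactant at its lowest located minimum at ωB97M-V/def2-TZVP//B3LYP-D3(BJ)/def2-SVP in the gas phase. With the Grimme treatment it brings a barrier of 14.6 kcal/mol in free energy (low modes after Grimme, 1 M) above the reactant at its lowest located minimum at ωB97M-V/def2-TZVP//B3LYP-D3(BJ)/def2-SVP in the gas phase.

B: Now keep the geometries and vary the level.

A: With the saddle point and the minima on both sides kept as optimised at B3LYP-D3(BJ)/def2-SVP, the barrier in electronic energy above the reactant at its lowest located minimum in the gas phase comes to 15.3 kcal/mol at B3LYP-D3(BJ)/def2-SVP, 13.8 kcal/mol at B3LYP/6-31G(d), 15.0 kcal/mol at B3LYP-D3(BJ)/def2-TZVP, 14.0 kcal/mol at M06-2X/def2-TZVP and 15.5 kcal/mol at ωB97M-V/def2-TZVP.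

B: And each shift against the geometry's own level?

A: First, in electronic energy in the gas phase, the change from B3LYP-D3(BJ)/def2-SVP to B3LYP/6-31G(d)//B3LYP-D3(BJ)/def2-SVP lowers the barrier, counted from the reactant at its lowest located minimum, by 1.5 kcal/mol. Second, in electronic energy in the gas phase, the change from B3LYP-D3(BJ)/def2-SVP to B3LYP-D3(BJ)/def2-TZVP//B3LYP-D3(BJ)/def2-SVP moves the barrier, counted from the reactant at its lowest located minimum, by 0.3 kcal/mol, which counts as about the same. Third, in electronic energy in the gas phase, the change from B3LYP-D3(BJ)/def2-SVP to M06-2X/def2-TZVP//B3LYP-D3(BJ)/def2-SVP lowers the barrier, counted from the reactant at its lowest located minimum, by 1.3 kcal/mol.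

B: Where does the step lead?

A: The path ends with a reaction energy in electronic energy between the minima at the two ends of the path at ωB97M-V/def2-TZVP//B3LYP-D3(BJ)/def2-SVP in the gas phase that comes to 0.3 kcal/mol. The geometry's own level shows a reaction energy in electronic energy between the minima at the two ends of the path at B3LYP-D3(BJ)/def2-SVP in the gas phase that comes to 1.3 kcal/mol. The two sides also have a reaction energy in electronic energy between the separate, relaxed molecules of the two sides at ωB97M-V/def2-TZVP//B3LYP-D3(BJ)/def2-SVP in the gas phase that comes to 0.3 kcal/mol. For the reaction energy, the blind forecast of -4.0 kcal/mol for the reaction energy in electronic energy between the separate, relaxed molecules of the two sides at ωB97M-V/def2-TZVP//B3LYP-D3(BJ)/def2-SVP in the gas phase lies 4.3 kcal/mol under the calculated value.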